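Which bonds have to be made and broken, by atom label, in `c1ccc(O[C:1]([CH:5]=[C:3]=[O:6])=[O:9])cc1.FC(F)C[CH:8]=[O:7]>>FC(F)C[C@@H:8]1[O:9][C:1](Oc2ccccc2)=[CH:5][C:3](=[O:6])[O:7]1`?

The step drawn here, read from left to right, is a [4+2] cycloaddition of an alpha-oxoketene with a carbonyl compound to a 1,3-dioxin-4-one.

Two bonds form, O9-C8 and C3-O7, and none breaks outright as drawn. The rest are changes of order: O9-C1, C5-C3 and C8-O7 each drop to a single bond, and C1-C5 rises to a double bond.

What is the molecule that carries O9? It is a phenyl ester of a ketene. C3 is the ketene carbon, doubly bonded to both O6 and C5. C5 bears one hydrogen and links C3 to C1. C1 is the ester carbon, with O9 as its carbonyl oxygen and a phenoxy group as its other substituent. The chain O9, C1, C5, C3 is the four-atom stretch that enters the ring.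

And the molecule that carries O7? It is an aldehyde. C8 is its carbonyl carbon, doubly bonded to O7, and it bears one hydrogen and a methylene group. That methylene group carries a difluoromethyl group. C8 and O7 are the two atoms that this molecule brings to the ring.

What is new in the product? A six-membered ring of O9, C1, C5, C3, O7 and C8. C8 now bears O9, O7, its hydrogen and the fluorinated side chain. C1 bears O9 and the phenoxy group, and shares the ring's one carbon-carbon double bond with C5. C3 bears O7 and the carbonyl oxygen O6, which stands outside the ring.

Barriers from the complex of the two partners, in electronic energy, in the gas phase, on geometries optimised at B3LYP-D3(BJ)/def2-SVP. From the separated molecules this step's barrier at M06-2X/def2-TZVP reads 3.9 kcal/mol; they first bind to a complex 7.2 kcal/mol below them, and from that complex the barriers here are counted.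

This step's barrier is 11.1 kcal/mol at M06-2X/def2-TZVP and 10.2 kcal/mol at ωB97M-V/def2-TZVP: it moves by -0.9 kcal/mol. For that change the class's median is -1.1 kcal/mol over 248 steps computed alike; eight of ten lie between -1.5 kcal/mol and -0.7 kcal/mol; this step lies inside that span. A next step of this class computed alike: its barrier at M06-2X/def2-TZVP plus the class's median, give or take 0.4 kcal/mol, is what to expect at ωB97M-V/def2-TZVP: it held in eight of ten or more of these steps. For this step too the sum came within the allowance: 10.0 kcal/mol, 0.2 kcal/mol from its barrier at ωB97M-V/def2-TZVP; with nothing added the two barriers lie 0.9 kcal/mol apart; this step is itself among the 248 steps counted.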